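Which bonds have to be made and broken in `N#Cc1cccc([C@H:7]2[CH:3]=[CH:2][CH2:1][O:4][S@@:5]2=O)c1>>N#Cc1cccc(/[CH:7]=[CH:3]/[CH:2]=[CH2:1])c1.O=[S:5]=[O:4]`, between which labelled atoms, and what stands on each side of the arrow?

As drawn, from left to right, this step is a retro-hetero-Diels-Alder loss of sulfur dioxide from a sultine to a diene.

Two bonds break: C7-S5 and C1-O4. No bond is made between atoms that were separate on the left; what is new on the right are double bonds between atoms already joined. C7-C3 rises to a double bond, C2-C1 rises to a double bond, and O4-S5 rises to a double bond, while C3-C2 drops to a single bond.

The left side is one molecule, built on a six-membered ring of S5, O4, C1, C2, C3 and C7. S5 is bonded to O4 and C7 in the ring and carries an unlabelled oxygen atom outside it, drawn double. C1 is a methylene carbon. C7 bears one hydrogen and a benzene ring, and that benzene ring has a cyano group meta to C7. The drawing fixes the configuration at two stereocentres, C7 and S5; the right side has neither.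

The right side is two molecules. One is the diene, an open chain running from the methylene end C1 through C2 and C3 to C7, which bears the cyano-substituted benzene ring. Its C7-C3 double bond is drawn trans, with that ring and C2 on opposite sides. The other is sulfur dioxide, in which S5 stands between O4 and the unlabelled oxygen atom.

A reaction energy is the difference between the separate, relaxed molecules of the two sides; all energies are electronic energies in the gas phase; only the level of the energy changes: the geometries are those of B3LYP-D3(BJ)/def2-SVP.

This step's reaction energy reads 2.1 kcal/mol at B3LYP/def2-SVP and 11.4 kcal/mol at B3LYP-D3(BJ)/def2-SVP: a shift of +9.3 kcal/mol.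

In this class, with 326 steps counted, shifts run from +6.0 kcal/mol to +8.9 kcal/mol in eight cases of ten, with a median of +7.7 kcal/mol; this step, one of those counted, lies over that span.

As to a further step of the class, add 7.7 kcal/mol to its reaction energy at B3LYP/def2-SVP to estimate the one at B3LYP-D3(BJ)/def2-SVP, give or take 1.7 kcal/mol (how far the span above reaches from its median); such a margin covers the move from one level to the other and says nothing of the error left at the second.

Applied to this step, the rule turns 2.1 kcal/mol into 9.8 kcal/mol (plus 7.7 kcal/mol); the value computed at B3LYP-D3(BJ)/def2-SVP is 11.4 kcal/mol, 1.6 kcal/mol away, inside the margin; a step beyond the span's end nearer the median can still lie inside the margin, which is the span's longer side. A basis as small as def2-SVP describes oxidised sulfur poorly. With the geometries unchanged, a better level, ωB97M-V/def2-TZVP, gives this step a reaction energy of +6.1 kcal/mol.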